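`C=CC[N+:7](=[CH2:4])[O-:9].FC(F)(F)[CH:3]=[CH2:1]>>C=CC[N:7]1[CH2:4][CH2:1][C@@H:3](C(F)(F)F)[O:9]1`

`C=CC[N+:7](=[CH2:4])[O-:9].C1CC1[CH:3]=[CH2:1]>>C=CC[N:7]1[CH2:4][CH2:1][C@@H:3](C2CC2)[O:9]1`

The two reactions shown share their class: either one, taken from left to right as drawn, is a 1,3-dipolar cycloaddition of a nitrone to an alkene.

The single change between the two structures is the group on C3: a trifluoromethyl group in the trifluoromethyl member, a cyclopropyl ring in the cyclopropyl member. The left-hand side of each reaction holds two separate molecules. One is the same nitrone in both members, with C4 double-bonded to N7, a positive charge on N7 and a negative charge on O9. The other is an alkene with C1 double-bonded to C3; C1 is a methylene end, and C3 carries the group that is changed. The right-hand side of each reaction holds one molecule with no formal charges, and it contains a five-membered ring running N7, C4, C1, C3, O9 and back to N7. In both members, two bonds are present on the right-hand side that are absent on the left: C4-C1 forms and O9-C3 forms. C4-N7 drops to a single bond, and C1-C3 drops to a single bond. The changed group sits directly on C3, an atom whose bonds change: on the left-hand side C3 is a carbon of the double bond, and on the right-hand side it is the ring carbon bonded to O9.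

What is compared throughout is the electronic reaction energy at B3LYP-D3(BJ)/def2-SVP; either member's reaction energy is a difference between the separate, relaxed molecules of the two sides: right-hand side less left-hand side; in the solvent model no structure is relaxed again: reactants and products stand as optimised in the gas phase; lower means more negative or less positive, and a lower member is named only where the two differ by more than 1.0 kcal/mol. In the gas phase the trifluoromethyl member shows a reaction energy of -35.0 kcal/mol, the cyclopropyl member one of -31.9 kcal/mol; the trifluoromethyl member's reaction energy is the lower of the two, by 3.1 kcal/mol. In a conductor-like polarizable continuum model of acetonitrile the reaction energy of the trifluoromethyl member is -31.6 kcal/mol and that of the cyclopropyl member -29.0 kcal/mol: the trifluoromethyl member is lower in reaction energy by 2.6 kcal/mol. Subtracting the trifluoromethyl member's reaction energy from the cyclopropyl member's gives the energy of a formal exchange: the cyclopropyl member's reaction forwards, the trifluoromethyl member's backwards. The shifts from the gas phase to the conductor-like model of acetonitrile are +3.4 kcal/mol (the trifluoromethyl member) and +2.9 kcal/mol (the cyclopropyl member): the difference goes from +3.1 kcal/mol to +2.6 kcal/mol, a change of 0.5 kcal/mol. The count for this class covers 286 pairs built from 353 reactions: 0.7 kcal/mol is the median size of a difference's change, 3.9 kcal/mol that of a reaction energy's shift; in eight pairs out of ten the change is 1.4 kcal/mol or less; a lower member can be named in the gas phase in 195 pairs: in the conductor-like model of acetonitrile the same member is lower in 161, the other in none, and the call is too close in 34; this pair was itself counted. For a pair of the class that was not counted, take the difference in the conductor-like model of acetonitrile to be its value in the gas phase: within 1.4 kcal/mol of that value eight times out of ten; the ranking is kept in 161 of 195 ranked pairs; single reaction energies are shifted at least twice as much, 3.9 kcal/mol against 0.7 kcal/mol in the median; the counts compare one setting with the other and give no verdict on the continuum model. This pair: a change of 0.5 kcal/mol in the difference, within the 1.4 kcal/mol that covers eight pairs in ten; and the trifluoromethyl member keeps the lower reaction energy from the gas phase to the conductor-like model of acetonitrile.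

How often such an estimate holds was counted on some computed cases of the class; for further cases it may hold less often.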